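Question: in the reaction `[CH2:7]=[CH:2][CH2:5][O:6][C:4]#[N:9]>>[CH2:7]([CH:2]=[CH2:5])[N:9]=[C:4]=[O:6]`, is it the terminal methylene carbon of the allyl group whose charge turns positive by the largest amount on the way to the transition state?

Answer. The reactant `[CH2:7]=[CH:2][CH2:5][O:6][C:4]#[N:9]` is an allyl group bound through oxygen to a cyano group; the product `[CH2:7]([CH:2]=[CH2:5])[N:9]=[C:4]=[O:6]` is an allyl group bound through nitrogen to an isocyanate group. N9-C7 forms and O6-C5 breaks, and the reacting atoms form a ring of six atoms at the transition state.

In e, and in the order reactant end of the path, transition state, product end, the labelled atoms bear these IAO charges, at B3LYP-D3(BJ)/def2-SVP: N9 -0.31, -0.39, -0.31; C4 0.29, 0.36, 0.49; O6 -0.29, -0.37, -0.36; C5 -0.04, -0.10, -0.28; C2 -0.15, -0.17, -0.13; C7 -0.25, -0.15, -0.12. C7 is the terminal methylene carbon of the vinyl end of the reactant, joined to C2, and on the way to the transition state C7 has become more positive by 0.10 e: the largest such shift among the labelled atoms.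

Bond by bond, the Wiberg order (IAO basis, at B3LYP-D3(BJ)/def2-SVP) at the reactant end of the path, the transition state, the product end: N9-C7 0.00, 0.20, 0.98; O6-C5 0.86, 0.37, 0.00; C4-O6 1.18, 1.51, 1.87; C5-C2 1.04, 1.39, 1.98; N9-C4 2.75, 2.39, 2.00; C2-C7 1.96, 1.58, 1.02. O6-C5 is the bond from the oxygen atom to the allylic methylene group, N9-C7 the bond from the cyano nitrogen to the vinyl terminus, and of the bonds that form or break, O6-C5, which breaks, has come furthest at the transition state, 57% of its change in bond order, and N9-C7, which forms, least, 20%. The synchronicity at the transition state is 0.51: it is counted only over the bonds that form or break (N9-C7 and O6-C5), not over those that only change their order, and 1 would mean that all of them have gone through the same share of their change in bond order. O6-C5 makes up 57% of the stretching of the two forming and breaking bonds in the transition state's imaginary mode (319i cm-1): the largest share. Added up over the changing bonds that end at one atom, the Wiberg orders at the reactant end of the path, at the transition state and at the product end come to: C7 (N9-C7 and C2-C7): 1.96, 1.78, 2.00, lowest at the transition state.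

For the passage of the allyl group from oxygen to nitrogen the calculation finds a barrier of 19.5 kcal/mol in electronic energy above the reactant at its lowest located minimum at ωB97M-V/def2-TZVP//B3LYP-D3(BJ)/def2-SVP in the gas phase.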